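`C[C:6](C)([CH:8]=O)[C:4](N)=[O:2]`

The ring of atoms in which the bonds change consists of four atoms at the saddle point, C4, C6, C8 and O2, in the step `C[C:6](C)([CH:8]=O)[C:4](N)=[O:2]>>C[C:6](C)=[C:4](N)[O:2][CH:8]=O`. A class here gathers steps in which the same bonds change; in this step a carbon-oxygen bond forms, a carbon-carbon bond breaks, a carbon-carbon single bond becomes a double bond and a carbon-oxygen double bond becomes a single bond; its fellow members are steps that start from one molecule, from two public data sets, recomputed here. For the class it counts which bonds change and which of them share an atom, nothing else in the molecule; no member has more than 10 non-hydrogen atoms. The reactant has one quaternary carbon, C6, which carries two methyl groups and two carbonyl carbons. One of these, C8, is an aldehyde carbon: it bears a hydrogen and a doubly bonded oxygen. The other, C4, belongs to a primary amide group: it bears an amino group and the doubly bonded oxygen O2. In the reactant, O2 and C8 stand three bonds apart, linked through C4 and C6. Each of the four reacting atoms carries two of the four bonds that change. C8-O2 forms, joining the aldehyde carbon to the amide oxygen. C6-C8 breaks, and the aldehyde carbon is lost from the quaternary centre. C4-C6 rises to a double bond and C4-O2 drops to a single bond. The product is a formate ester of an enol: new in it are the oxygen bridge from C4 to C8 through O2 and the double bond between C4 and C6, with C4 now bearing the amino group and the ester oxygen, and C6 bearing the two methyl groups. In this class one molecule passes through the saddle point; level, geometries and harmonic frequencies: B3LYP-D3(BJ)/def2-SVP, gas phase; both barriers count from the minimum at the reactant end of the path. Vibrations keep half a quantum each even at absolute zero: the zero-point energy; its change on the way to the saddle point goes into the barrier. This step has an electronic barrier of 51.7 kcal/mol; with zero-point energy it stands at 50.1 kcal/mol: a correction of -1.6 kcal/mol. Among 244 steps of this class the correction runs from -3.3 kcal/mol to -1.3 kcal/mol in four cases of five, with -2.4 kcal/mol as its median; the step told here lies inside that range. The rule to carry over: electronic barrier less 2.4 kcal/mol gives the barrier with zero-point energy, within 1.1 kcal/mol for at least four in five counted steps. Applied here the rule yields 49.3 kcal/mol, the calculation 50.1 kcal/mol; that leaves 0.8 kcal/mol, which is inside the margin.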